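Two reactions to keep apart: `CC[C@@:3]1(c2cc(F)cc(F)c2)[CH2:6][C:2](=O)[O:4]1>>CC[C:3](c1cc(F)cc(F)c1)=[CH2:6].O=[C:2]=[O:4]` and `CC[C@@:3]1(C2CC2)[CH2:6][C:2](=O)[O:4]1>>CC[C:3](C1CC1)=[CH2:6].O=[C:2]=[O:4]`, in that order the 3,5-difluorophenyl member and the cyclopropyl member. The two reactions drawn here belong to one class: read from left to right, each is a loss of carbon dioxide from a beta-lactone ([2+2] cycloreversion to an alkene).

One change separates the two structures: the group on C3 is a 3,5-difluorophenyl ring in the 3,5-difluorophenyl member and a cyclopropyl ring in the cyclopropyl member. Everything else in the drawings is shared. Each reactant is a four-membered ring of three carbons and one oxygen, with an exocyclic carbonyl oxygen and a quaternary carbon bearing an ethyl group. Going round the ring by labels: C3 is bonded to C6, a methylene carbon; C6 to C2, the carbonyl carbon; C2 to O4; and O4 back to C3. Two bonds break in both reactions, C6-C2 and C3-O4, and no bond forms between atoms that were apart. C6-C3 and O4-C2 each rise to a double bond. The changed group is bonded directly to C3, a reacting atom: C3 has one of the breaking bonds and one end of the new double bond. In the 3,5-difluorophenyl member the link to C3 runs through an aryl carbon, and the two fluorine atoms stand meta to that carbon, on no reacting atom. In the cyclopropyl member the link runs through one ring carbon. The ethyl group on C3 stays in place. The products are carbon dioxide, made of C2, O4 and the carbonyl oxygen, and an alkene with C6 as its methylene end and C3 bearing the ethyl group and the changed group.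

Gaps of 1.0 kcal/mol or less are left uncalled; both members' barriers are counted from the reactant at its lowest located minimum; the numbers compared are barriers at B3LYP-D3(BJ)/def2-SVP in the gas phase; no structure is optimised anew for the other kind of energy: geometries and harmonic frequencies are those of B3LYP-D3(BJ)/def2-SVP; 298.15 K and 1 atm, ideal gas, are the conditions of the free energies. The barriers in electronic energy are 34.0 kcal/mol for the 3,5-difluorophenyl member and 31.4 kcal/mol for the cyclopropyl member: the cyclopropyl member has the lower one, by 2.6 kcal/mol. The 3,5-difluorophenyl member's barrier stands at 30.6 kcal/mol and the cyclopropyl member's at 28.1 kcal/mol in free energy, a gap of 2.5 kcal/mol with the cyclopropyl member as the lower. Going from electronic energy to free energy, the barrier of the 3,5-difluorophenyl member moves by -3.4 kcal/mol, that of the cyclopropyl member by -3.3 kcal/mol; with its sign, as the cyclopropyl member's barrier less the 3,5-difluorophenyl member's, the gap reads -2.6 kcal/mol and then -2.5 kcal/mol: a move of 0.1 kcal/mol. With 196 pairs of 106 reactions of this class counted, barriers move by 3.1 kcal/mol in the median, gaps by 0.3 kcal/mol, each taken without its sign; in eight of ten pairs the gap moves by 0.7 kcal/mol at most; where the gap is called in electronic energy, in 151 pairs, the order holds in free energy in 142, turns in none and is too close to call in 9; this pair is one of those counted. Where a further pair of the class comes in, carry the gap over from electronic energy to free energy unchanged and allow 0.7 kcal/mol, which covers eight cases of ten; a barrier by itself moves by 3.1 kcal/mol in the median, at least twice as far as a gap (0.3 kcal/mol); these numbers are on the change of the kind of energy alone, not on how true the harmonic treatment is. This pair's gap moves by 0.1 kcal/mol, within the 0.7 kcal/mol that eight of ten keep; the order of the two holds, with the cyclopropyl member the lower in electronic energy as in free energy.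

How often such an estimate holds was counted on some computed cases of the class; for further cases it may hold less often.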